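In `CCC/[C:3](C)=[S+:9]/[O-:4]`, the carbon C3 carries a methyl group and a propyl chain and is double-bonded to S9, which in turn carries the oxygen O4. As drawn, S9 has a formal positive charge and O4 a formal negative one, and the propyl chain stands trans to O4 across that double bond. The second molecule, `[CH:7]#[C:2]c1ccccn1`, is a pyridine ring with an ethynyl group on the ring carbon next to the nitrogen. Of the two carbons of the triple bond, C2 is attached to the pyridine ring, and C7 is the terminal carbon, which bears one hydrogen.

The reaction as drawn, with the reacting atoms labelled, is `CCC/[C:3](C)=[S+:9]/[O-:4].c1ccc([C:2]#[CH:7])nc1>>CCC[C@@:3]1(C)[S:9][O:4][C:2](c2ccccn2)=[CH:7]1`. Two bonds form in this step: a new bond C3-C7 joins the carbon bearing the methyl and propyl groups to the terminal carbon of the triple bond, and a new bond O4-C2 joins the oxygen to the carbon bearing the pyridine ring. In the same step, C3-S9 drops to a single bond and C7-C2 drops to a double bond.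

The product is `CCC[C@:3]1(C)[CH:7]=[C:2](c2ccccn2)[O:4][S:9]1`, which holds a five-membered ring and carries no formal charges as drawn. Going round this ring, one meets C3, S9, O4, C2 and C7, and then C3 again, so sulfur and oxygen stand side by side in it. The methyl group and the propyl chain both stay on C3, now a ring carbon with four different substituents, drawn as one enantiomer. The pyridine ring stays on C2, which is bonded to O4 and double-bonded to C7, and C7 keeps its hydrogen.

A card of this reaction's class is counted over 43 reactions that we have computed ourselves, each with a path that joins its two ends; each is, as drawn, a 1,3-dipolar cycloaddition of a sulfine (a thiocarbonyl oxide) to an alkyne; all of them are computed here along the path that bonds the substituted carbon of the alkyne to the oxygen end of the dipole, and vary in the group trans to the oxygen on the thiocarbonyl S-oxide's methyl-bearing carbon and in the group on the triple bond; the card was counted without this reaction, of which the same holds. Energies are electronic energies at ωB97M-V/def2-TZVP//B3LYP-D3(BJ)/def2-SVP in the gas phase; a barrier counts from the separated molecules. From 18.5 kcal/mol to 23.8 kcal/mol run the middle eight tenths of the card's barriers; their median, 21.2 kcal/mol, is what the card estimates for this reaction. As an estimate for a member left out, the median of the others has a mean absolute error of 1.7 kcal/mol; for 60% of the members it lies within two kcal/mol. This reaction's calculated barrier is 23.8 kcal/mol. Against the card's middle eight tenths this barrier lies at the span's upper edge. The estimate came out 2.6 kcal/mol too low, a miss larger than the card's mean error of 1.7 kcal/mol. At the saddle point, C3-C7: between 2.06 Å and 2.26 Å in eight of ten of the card's reactions, 2.12 Å in their median, which is the estimate, 2.09 Å in the calculation, 0.03 Å apart; O4-C2: between 2.08 Å and 2.44 Å in eight of ten of the card's reactions, 2.28 Å in their median, which is the estimate, 2.42 Å in the calculation, 0.14 Å apart. Which of the two forming bonds is the longer, the estimate has right: O4-C2. Judged by how far the bond changes have come, the transition state is early.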